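The labels in `c1(OC[CH:3]=[CH2:7])c2c(cccc2OC)c2c(oc3c4c(cccc4ccc23)O)[c:4]1>>c12c(cccc2O)ccc2c1oc1c2c2cccc(OC)c2c2OC[C@@H:3]([c:4]21)[CH2:7]` mark the atoms to look at. C4 is a ring carbon that carries the unpaired electron and no hydrogen. The ring carbon on one side of it bears an oxygen, and that oxygen is joined through a methylene group to C3. The ring carbon on the other side of C4 is bonded to a ring oxygen. C3 carries one hydrogen and is double-bonded to C7, the terminal methylene carbon of the allyl group. A methoxy group and a hydroxy group stand on other rings, on carbons that bear no label.

Which bonds change? C3-C4 forms as a new bond, and C7-C3 becomes single. The drawing shows no bond that breaks. In the product, C3 belongs to the new ring and C7 is the carbon with the unpaired electron.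

The drawing shows a closure of a five-membered ring by an aryl radical on an allyl group.

How far apart are C3 and C4 at the saddle point? The computation finds C3-C4 measuring 2.35 Å in the transition structure, and C3-C4 at 1.51 Å at the path's product end.

And what of the double bond between C7 and C3? The computed lengths are C7-C3 at 1.32 Å in the path's first minimum, C7-C3 at 1.34 Å in the transition state and C7-C3 at 1.49 Å at the product end of the path.

How high is the barrier to this closure, and where does the step finish? Now the energies: gas-phase electronic energy is meant, measured from the minimum at the start of the path. Both geometries and energies were obtained with OrbMol v2, which is a neural network potential.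

For the closure of the ring, the optimised structures give a barrier of 2.8 kcal/mol. The path was followed from one starting conformer.

The step as a whole has a reaction energy that comes to -36.3 kcal/mol from start to end of the path. The potential approximates ωB97M-V/def2-TZVPD.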